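`O=S(=O)(c1ccccc1)[CH:2]=[N+:4]=[N-:3].C[C:5]#[CH:6]>>C[C:5]1=[CH:6][N:3]=[N:4][C@@H:2]1S(=O)(=O)c1ccccc1`

`O=S(=O)(c1ccccc1)[CH:2]=[N+:4]=[N-:3].CO[C:5]#[CH:6]>>CO[C:5]1=[CH:6][N:3]=[N:4][C@H:2]1S(=O)(=O)c1ccccc1`

Each of the two reactions drawn here, read from left to right, is a 1,3-dipolar cycloaddition of a diazo compound to an alkyne.

The single change between the two structures sits on the alkyne: the methyl member carries a methyl group on C5, and the methoxy member carries a methoxy group there, bonded to C5 through its oxygen. The rest of the drawing is the same in both. The diazo partner is one molecule, phenylsulfonyl diazomethane. In it, C2 bears one hydrogen and the sulfonyl group, whose sulfur holds two oxygens and a phenyl ring, and C2 is double-bonded to N4. N4 carries the positive formal charge, and the end nitrogen, N3, carries the negative one. The alkyne partner is propyne in the methyl member and methoxyacetylene in the methoxy member. Its triple bond runs between C5, the inner carbon, and C6, the end carbon, which bears a hydrogen.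

In both members two bonds form, C2-C5 and N3-C6, and no bond breaks outright. C2-N4 drops to a single bond, and C5-C6 goes from triple to double. The changed group stands directly on an atom that gains a bond: C5 is one end of the new C2-C5 bond. The sulfonyl group stands on C2, the other end of that bond.

The products are five-membered rings, running C2, N4, N3, C6, C5 and back to C2. Each ring holds two double bonds, one between the two nitrogens and one at C5-C6. C2 keeps its hydrogen and the sulfonyl group, and C5 keeps the methyl or methoxy group.

No structure is optimised anew for either level: the geometries are those of B3LYP-D3(BJ)/def2-SVP; the numbers compared are electronic energies in the gas phase; the two barriers have the same kind of zero: the separated molecules; no lower barrier is named where the two lie within 1.0 kcal/mol.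

At B3LYP-D3(BJ)/def2-SVP, the methyl member has a barrier of 13.1 kcal/mol and the methoxy member one of 11.0 kcal/mol; the gap is 2.1 kcal/mol, and the lower barrier is the methoxy member's.

At ωB97M-V/def2-TZVP one finds a barrier of 19.6 kcal/mol for the methyl member and of 16.4 kcal/mol for the methoxy member; between the two lies a gap of 3.2 kcal/mol, the methoxy member being the lower.

Set against B3LYP-D3(BJ)/def2-SVP, ωB97M-V/def2-TZVP moves the methyl member's barrier by +6.5 kcal/mol and the methoxy member's by +5.4 kcal/mol; the gap, the methoxy member's barrier less the methyl member's, goes from -2.1 kcal/mol to -3.2 kcal/mol: a move of 1.1 kcal/mol.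

Across 327 counted pairs of 313 reactions in this class, a gap moves by 0.4 kcal/mol in the median where a barrier moves by 3.5 kcal/mol (sizes alone), and by 1.1 kcal/mol or less in eight pairs of ten; among the 226 pairs with a called gap at B3LYP-D3(BJ)/def2-SVP the order is the same at ωB97M-V/def2-TZVP for 209, the other way round for 4 and too close to call for 13; this pair is among those counted.

Turning to a further pair of the class, the gap at B3LYP-D3(BJ)/def2-SVP stands for the gap at ωB97M-V/def2-TZVP, give or take 1.1 kcal/mol in eight cases of ten; a barrier by itself moves by 3.5 kcal/mol in the median, at least twice as far as a gap (0.4 kcal/mol); these numbers are on the change of level alone, not on how true either level is.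

With 1.1 kcal/mol, the move of this pair's gap lies within the allowance of 1.1 kcal/mol; the order of the two holds, with the methoxy member the lower at B3LYP-D3(BJ)/def2-SVP as at ωB97M-V/def2-TZVP.

How often such an estimate holds was counted on some computed cases of the class; for further cases it may hold less often.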